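`Br[C:7]([CH:4]=[CH2:2])=[CH2:6].C[N:8]=[O:3]`

Look at the ring of six atoms in which every bond of this reaction changes: C6, C7, C4 and C2 come from a diene, N8 and O3 from its partner. You can trace it in the labelled reaction of the bromo member, `Br[C:7]([CH:4]=[CH2:2])=[CH2:6].C[N:8]=[O:3]>>C[N:8]1[CH2:6][C:7](Br)=[CH:4][CH2:2][O:3]1`. Go round it slowly. C6-N8 forms and C2-O3 forms, and these two new bonds tie the ends of the four-carbon chain to the nitrogen and the oxygen of `C[N:8]=[O:3]`. Inside the chain, C6-C7 drops to a single bond, C4-C2 drops to a single bond, and C7-C4 rises to a double bond. On the other side, N8-O3 drops to a single bond. What you hold at the end, as drawn, is a six-membered ring with nitrogen and oxygen as neighbours and one carbon-carbon double bond across from them.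

What differs from member to member? Only the group on C7. The four dienes are `[CH2:2]=[CH:4][C:7](=[CH2:6])Br` for the bromo member, `[CH2:2]=[CH:4][C:7](=[CH2:6])C(F)(F)F` for the trifluoromethyl member, `[CH2:2]=[CH:4][C:7](=[CH2:6])Cl` for the chloro member and `[CH2:2]=[CH:4][C:7](=[CH2:6])C#N` for the cyano member. The partner with its methyl group on N8 is the same throughout. Now locate C7 relative to the reacting atoms. It is an inner carbon of the diene, and its direct neighbour is C6, the methylene end that bonds to N8. The other methylene end, C2, which bonds to O3, lies two carbons further along the chain, beyond C4. You can also sort the four by the atom through which the group is attached to C7. In the bromo and chloro members that atom is a halogen. In the trifluoromethyl and cyano members it is a carbon, one bearing three fluorine atoms and one triply bonded to nitrogen. In the product the group stands on the new double bond, as in `CN1CC(C#N)=CCO1`.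

How high is the climb in each case? Before any energy you need the convention: the level is ωB97M-V/def2-TZVP//B3LYP-D3(BJ)/def2-SVP in the gas phase and the energies are given in electronic energy, unless something else is named; a barrier is counted from the separated molecules. With that settled, the four members line up as follows, in rising order of the barrier in electronic energy above the separated molecules at ωB97M-V/def2-TZVP//B3LYP-D3(BJ)/def2-SVP in the gas phase: the cyano member, 9.6 kcal/mol, and the trifluoromethyl member, 10.2 kcal/mol, about the same; the bromo member, 12.2 kcal/mol, and the chloro member, 12.4 kcal/mol, about the same. The spread comes out as a range of 2.8 kcal/mol between the lowest and the highest value of the barrier in electronic energy above the separated molecules at ωB97M-V/def2-TZVP//B3LYP-D3(BJ)/def2-SVP in the gas phase in the series.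

Which other quantity changes from member to member? Take them one at a time, and begin with what the ring closure gives back. The calculation arranges the four members in rising order of the reaction energy in electronic energy between the separate, relaxed molecules of the two sides at ωB97M-V/def2-TZVP//B3LYP-D3(BJ)/def2-SVP in the gas phase: the trifluoromethyl member, -38.2 kcal/mol; the cyano member, -36.7 kcal/mol, and the bromo member, -36.2 kcal/mol, and the chloro member, -35.9 kcal/mol, about the same.

Next, the geometry at the saddle point. How close has the nitrogen come to its carbon? Here you read, in rising order of the length of C6-N8 at the transition state: the chloro member, 1.94 Å, and the bromo member, 1.95 Å, and the trifluoromethyl member, 1.95 Å, about the same; the cyano member, 2.00 Å. And the oxygen end, the one away from the varied group? For that bond the optimised structures stand, in rising order of the length of C2-O3 at the transition state: the bromo member, 2.65 Å, and the chloro member, 2.65 Å, and the trifluoromethyl member, 2.67 Å, about the same; the cyano member, 2.75 Å.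

Lengths of two different kinds of bond are awkward to set against each other, and bond orders help you there. A word on what they mean: the bond orders are of Wiberg's kind, in the IAO basis, at B3LYP-D3(BJ)/def2-SVP. Where on the path does the saddle point lie? By this measure, the transition state is early in all four members. Which of the two new bonds has come further? Start with the bromo member: at the transition state of the bromo member, C6-N8 is further along than C2-O3. For the member with three fluorine atoms, C6-N8 is further along than C2-O3 at the transition state of the trifluoromethyl member. Turn to the second halogen, and at the transition state of the chloro member, C2-O3 is less advanced than C6-N8. Finally, C6-N8 is further along than C2-O3 at the transition state of the cyano member.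

How far along are the two bonds when you average them? For the two halogen cases, on average the two forming bonds stand at 28% of their change in bond order at the transition state of the bromo member, and on average the two forming bonds stand at 28% of their change in bond order at the transition state of the chloro member. For the two groups attached through carbon, on average the two forming bonds stand at 27% of their change in bond order at the transition state of the trifluoromethyl member, and on average the two forming bonds stand at 23% of their change in bond order at the transition state of the cyano member.

One last question: how evenly do the bonds of the ring change? The analysis assigns a synchronicity of 0.45 at the transition state of the bromo member and a synchronicity of 0.45 at the transition state of the chloro member. The other pair shows a synchronicity of 0.43 at the transition state of the trifluoromethyl member and a synchronicity of 0.38 at the transition state of the cyano member.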